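`CCOC(=O)[C@H:7]1[CH:4]=[N:8][CH2:2]1>>CCOC(=O)/[CH:7]=[CH:4]\[N:8]=[CH2:2]`

`c1ccc(C[C@@H:7]2[CH:4]=[N:8][CH2:2]2)cc1>>c1ccc(C/[CH:7]=[CH:4]\[N:8]=[CH2:2])cc1`

One class holds both reactions shown: taken from left to right as drawn, either one is a four-electron ring opening of a 1-azetine.

In both reactions the same four labelled atoms carry the change: C2, C4, C7 and N8. The left-hand side of each reaction is a four-membered ring, in which C7 is bonded to C2 and C4, and N8 is bonded to C2 by a single bond and to C4 by a double bond. The right-hand side of each is an open chain with the atom order C7, C4, N8, C2, and C2 is its methylene end. C7-C2 breaks, and the ring is lost. C7-C4 rises to a double bond. N8-C2 rises to a double bond. C4-N8 drops to a single bond. Every pair of these atoms bonded on the right-hand side is already bonded on the left-hand side.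

The one group changed is the substituent on C7. The ethoxycarbonyl member has an ethyl ester group there, attached through its carbonyl carbon. The benzyl member has a benzyl group, attached through its methylene carbon. On the left-hand side of each reaction the group stands directly on C7, a ring atom whose bonds change. On the right-hand side it stands on the same atom, at the end of the chain opposite C2.

The same structures, optimised at B3LYP-D3(BJ)/def2-SVP, are used for both kinds of energy, and the harmonic frequencies come from that level; either member's reaction energy is a difference between the reactant and the product, each at its lowest located minimum: right-hand side less left-hand side; which member has the lower, that is the more negative, reaction energy is said only for differences above 1.0 kcal/mol; neither the level nor the medium changes: each number is a reaction energy at B3LYP-D3(BJ)/def2-SVP in the gas phase; each free energy is that of ideal gases at 1 atm and 298.15 K.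

The reaction energies in electronic energy are -10.1 kcal/mol (the ethoxycarbonyl member) and -10.3 kcal/mol (the benzyl member): too close to call, the difference being 0.2 kcal/mol.

The ethoxycarbonyl member has a reaction energy of -10.7 kcal/mol in free energy, the benzyl member one of -12.3 kcal/mol; the benzyl member's reaction energy is the lower of the two, by 1.6 kcal/mol.

Run the benzyl member's reaction forwards and the ethoxycarbonyl member's backwards, on paper: the energy of that exchange is the benzyl member's reaction energy less the ethoxycarbonyl member's.

Between electronic energy and free energy the shifts in reaction energy are -0.6 kcal/mol for the ethoxycarbonyl member, -2.0 kcal/mol for the benzyl member; the difference was -0.2 kcal/mol and becomes -1.6 kcal/mol: a change of 1.4 kcal/mol.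

Within the class (313 counted pairs from 264 reactions), this change of the kind of energy shifts a reaction energy by 1.5 kcal/mol and the difference within a pair by 0.4 kcal/mol, median sizes; in eight pairs out of ten the difference changes by at most 1.0 kcal/mol; a lower member is named in electronic energy in 232 pairs; in free energy that member stays lower in 198, gives way in none, and the call is too close in 34; this pair is one of the pairs counted for the class.

In the case of one more pair from this class, take the difference as it stands in electronic energy and use that value in free energy: eight pairs out of ten stay within 1.0 kcal/mol; the lower member stays the lower in 198 of 232 pairs that can be ranked; single reaction energies are shifted at least twice as much, 1.5 kcal/mol against 0.4 kcal/mol in the median; agreement between the two settings is counted; the accuracy of the harmonic treatment is a separate matter.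

In this pair the difference changes by 1.4 kcal/mol, outside the rule's 1.0 kcal/mol; the call is too close in electronic energy; in free energy the lower reaction energy belongs to the benzyl member.

How often such an estimate holds was counted on some computed cases of the class; for further cases it may hold less often.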